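The reactant end of the path holds the two molecules on the left of `Fc1ccc([C:3]#[N+:2][CH2-:4])cc1.Fc1ccc([C:6]#[CH:9])cc1>>Fc1ccc([C:3]2=[N:2][CH2:4][CH:9]=[C:6]2c2ccc(F)cc2)cc1`. The molecule with nitrogen carries a fluorophenyl group on C3. C3 is triply bonded to N2, and N2 is joined to the methylene carbon C4. As drawn, N2 bears a positive formal charge and C4 a negative one. The other molecule carries a fluorophenyl group on C6, and a triple bond links C6 to C9, the terminal carbon, which holds one hydrogen.

As drawn, from left to right, this step is a 1,3-dipolar cycloaddition of a nitrile ylide to an alkyne.

On the right of the arrow, both formal charges are gone. The product holds a five-membered ring. Going round it, one meets C3, N2, C4, C9 and C6. Two bonds form: C3-C6 and C4-C9. C6 and C9 stay joined, by a double bond as drawn on the right, and N2 is doubly bonded to C3 there. C4 keeps its link to N2 and now holds C9 as well. The two fluorophenyl groups stay on C3 and C6, which are neighbours in the ring.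

What the structures leave open is the energy and the geometry along the way. Two conventions apply from here on. The level is B3LYP-D3(BJ)/def2-SVP in the gas phase and the energies are given in electronic energy, unless something else is named; a barrier is counted from the complex of the two partners. The bond orders are of Wiberg's kind, in the IAO basis.

Where on the path does the transition state lie? The transition state lies at 27% of the stretch of the path in which the bonds change.

The pairs to look at in this region are C3 with C6 and C4 with C9. Once 26% of the stretch of the path in which the bonds change lies behind, the electronic energy at B3LYP-D3(BJ)/def2-SVP in the gas phase has come to 12.4 kcal/mol above the complex of the two partners; C3-C6 measures 2.56 Å (bond order 0.16), C4-C9 measures 2.40 Å (0.23).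

How high is the barrier that the two molecules have to pass? The calculation gives a barrier of 12.4 kcal/mol at B3LYP-D3(BJ)/def2-SVP in the gas phase, in electronic energy, above the complex of the two partners. Beside it stands a barrier of 13.7 kcal/mol at ωB97M-V/def2-TZVP//B3LYP-D3(BJ)/def2-SVP in the gas phase, in electronic energy, above the complex of the two partners.

How far have the bond changes come at the transition state? Judged by how far the bond changes have come at the transition state, 19% on average (under 40% early, over 60% late), the transition state is early; the per cent of the stretch says where it lies on the way, which is another measure.

The path has a single stage.

How do C3-C6 and C4-C9 stand toward the close of the stretch? Once 97% of the stretch of the path in which the bonds change lies behind, the electronic energy at B3LYP-D3(BJ)/def2-SVP in the gas phase has come to 60.7 kcal/mol below the complex of the two partners; C3-C6 measures 1.70 Å (bond order 0.94), C4-C9 measures 1.51 Å (1.01).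

The point at 97% of that stretch is not the path's end: its energy stands 21.0 kcal/mol above the minimum at the product end of the path. The calculation assigns the step a -81.7 kcal/mol reaction energy at B3LYP-D3(BJ)/def2-SVP in the gas phase, in electronic energy, between the minima at the two ends of the path.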